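We are at the board, and we begin with what sits on the reacting atoms in `COC(=O)[N-:8]/[N+:5](C)=[N:3]/C.FC(F)[C:7]#[CH:4]>>COC(=O)[N:8]1[N:5](C)[N:3](C)[C:7](C(F)F)=[CH:4]1`. N8 carries the ester group and the formal negative charge. N5 carries a methyl group and the formal positive charge, and N3 carries a second methyl group. On the alkyne, C7 bears the difluoromethyl group and C4 bears a hydrogen. Two bonds form, N3-C7 and N8-C4, and the product has a ring of five atoms with N8, N5 and N3 in a row.

As drawn, from left to right, this step is a 1,3-dipolar cycloaddition of an azimine to an alkyne.

From these structures the forecaster reasoned that the difluoromethyl group would lower the empty orbital of the alkyne. It expected that orbital to match well with the N8 end of the azimine. The forecaster also reasoned that the ester group would delocalize the negative charge on N8 and that some of this stabilization would have to be surrendered on the way up. The terminal carbon C4 would also have to bend. These effects should together set the height of the barrier. For the whole step the forecaster reasoned that two pi bonds would be traded for two new sigma bonds. It judged that exchange strongly favourable. It expected the ester to lose its anionic conjugation and the ring to gain no extra stabilization, which should hold the energy release back.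

Now we need energies. Energies are given in electronic energy at ωB97M-V/def2-TZVP//B3LYP-D3(BJ)/def2-SVP in the gas phase, unless something else is named, and a barrier is counted from the separated molecules. For the saddle point, the calculation gives a 7.2 kcal/mol barrier in electronic energy above the separated molecules at ωB97M-V/def2-TZVP//B3LYP-D3(BJ)/def2-SVP in the gas phase. The blind forecast of 16.0 kcal/mol for the barrier in electronic energy above the separated molecules at ωB97M-V/def2-TZVP//B3LYP-D3(BJ)/def2-SVP in the gas phase was 8.8 kcal/mol too high.

We keep that bare number on the board and work through the other kinds of energy. Zero-point motion brings us to an 8.4 kcal/mol barrier in electronic energy with zero-point energy above the separated molecules at ωB97M-V/def2-TZVP//B3LYP-D3(BJ)/def2-SVP in the gas phase. Moving along the board, going from electronic energy to enthalpy at B3LYP-D3(BJ)/def2-SVP in the gas phase moves the barrier, counted from the separated molecules, by 0.7 kcal/mol, which counts as about the same.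

The free energy of activation is the difference in free energy between the saddle point and the separated molecules at a chosen temperature and standard state. The harmonic treatment comes next, and we write down a 21.6 kcal/mol barrier in free energy (harmonic, 1 atm) above the separated molecules at ωB97M-V/def2-TZVP//B3LYP-D3(BJ)/def2-SVP in the gas phase. Going from electronic energy to free energy (harmonic, 1 atm) at B3LYP-D3(BJ)/def2-SVP in the gas phase raises the barrier, counted from the separated molecules, by 14.4 kcal/mol. Treating the low modes after Grimme, we arrive at a 22.2 kcal/mol barrier in free energy (low modes after Grimme, 1 atm) above the separated molecules at ωB97M-V/def2-TZVP//B3LYP-D3(BJ)/def2-SVP in the gas phase. Then we change the standard state, and the harmonic treatment stands at a 19.7 kcal/mol barrier in free energy (harmonic, 1 M) above the separated molecules at ωB97M-V/def2-TZVP//B3LYP-D3(BJ)/def2-SVP in the gas phase. The same change with the Grimme treatment leaves us at a 20.3 kcal/mol barrier in free energy (low modes after Grimme, 1 M) above the separated molecules at ωB97M-V/def2-TZVP//B3LYP-D3(BJ)/def2-SVP in the gas phase.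

That leaves the question of where the step leads. For the energy of the overall change, the blind forecast of -40.0 kcal/mol for the reaction energy in electronic energy between the separate, relaxed molecules of the two sides at ωB97M-V/def2-TZVP//B3LYP-D3(BJ)/def2-SVP in the gas phase was 27.3 kcal/mol too high. The calculation reaches a reaction energy of -67.3 kcal/mol in electronic energy between the separate, relaxed molecules of the two sides at ωB97M-V/def2-TZVP//B3LYP-D3(BJ)/def2-SVP in the gas phase. We also write a reaction energy of -51.7 kcal/mol in electronic energy between the minima at the two ends of the path at ωB97M-V/def2-TZVP//B3LYP-D3(BJ)/def2-SVP in the gas phase. The board also carries a reaction energy of -50.4 kcal/mol in electronic energy between the minima at the two ends of the path at B3LYP-D3(BJ)/def2-SVP in the gas phase.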